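`COC(=O)C[C:1](=[O:8])[CH:5]=[C:3]=[O:7].[CH:10]#[CH:9]`

The forecaster thought of one atom on seeing the structures: the central ketene carbon C3 in `COC(=O)C[C:1](=[O:8])[CH:5]=[C:3]=[O:7].[CH:10]#[CH:9]>>COC(=O)C[c:1]1[o:8][cH:10][cH:9][c:3](=[O:7])[cH:5]1`.

The step drawn here, read from left to right, is a [4+2] cycloaddition of an alpha-oxoketene with an alkyne to a 4H-pyran-4-one.

Partner A is `COC(=O)C[C:1](=[O:8])[CH:5]=[C:3]=[O:7]`, which bears C1, C3, C5, O7 and O8, and partner B is `[CH:10]#[CH:9]`, which bears C9 and C10.

What does the drawing alone settle? O8 is double-bonded to C1, C1 is joined to C5, and C5 is double-bonded to C3, which carries O7. That gives a chain of four atoms from O8 to C3, and the two carbons of the triple bond, C9 and C10, bridge its ends. Each of these two carbons holds one hydrogen and keeps it in the product. Two bonds form, O8-C10 and C3-C9. C1-C5 rises to a double bond, O8-C1 drops to a single bond, C5-C3 drops to a single bond, and the triple bond C10-C9 ends as a double bond. The ring of the drawn product has six members. The side chain with the ester group stays outside that ring, and none of its bonds forms or breaks.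

What would the new bonds look like at the saddle point? The forecaster reasoned that the central carbon of a ketene should be strongly electrophilic. It reasoned that conjugation with the acyl group should activate that carbon further. The forecaster judged O8 to be a late-acting terminus that should close the ring only once C3-C9 was advanced. It expected C3-C9 to be short at the transition state and O8-C10 to be considerably longer.

How high should the barrier be? The forecaster argued that an unactivated, unpolarized triple bond should be a poor partner in a cycloaddition. It assumed that the free-energy barrier should also carry the entropic cost of bringing two molecules together.

And where should the saddle point lie along the path? The forecaster concluded that the transition state should be central because one bond would be advanced while the other would stay long.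

What does the path look like as a whole? In the calculation the path has a single stage, and the saddle point on it has a single imaginary frequency of 476i cm-1.

How long are the forming bonds there? The optimised structure has a C3-C9 distance of 2.09 Å at the transition state. The forecast of 2.05 Å for C3-C9 is 0.04 Å shorter than the calculated value and counts as a hit. On the oxygen side the structure shows an O8-C10 distance of 2.17 Å. The forecast of 2.55 Å for O8-C10 is 0.38 Å longer than the calculated value. The finished bonds come to an O8-C10 distance of 1.35 Å at the product end of the path and a C3-C9 distance of 1.47 Å.

Bond orders are the next measure. By bond order is meant the Wiberg bond order in the IAO basis, by charge the IAO charge, at B3LYP-D3(BJ)/def2-SVP. How far have the bonds come at the saddle point? The two new contacts carry a bond order of 0.20 for O8-C10 at the transition state and a bond order of 0.32 for C3-C9. The chain of partner A has a bond order of 1.23 for C1-C5, a bond order of 1.61 for O8-C1 and a bond order of 1.43 for C5-C3. The remaining two bonds on the list stand at a bond order of 2.55 for C10-C9 and a bond order of 1.96 for C3-O7. O8-C10 has made 17% of its change in bond order, and C3-C9 has made 31% of its change in bond order. On average the two forming bonds stand at 24% of their change in bond order. The motion across the saddle point divides as well: of the stretching of the two forming bonds in the imaginary mode, O8-C10 makes up 29%, and of the stretching of the two forming bonds in the imaginary mode, C3-C9 makes up 71%. The blind forecast that the transition state would be central does not hold: the saddle point is early.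

What do the atoms of the new bonds carry? The path opens with C10 with a charge of -0.20 e at the reactant end of the path and moves on to C10 with a charge of -0.04 e at the transition state. Its neighbour in the triple bond opens with C9 with a charge of -0.21 e at the reactant end of the path and moves on to C9 with a charge of -0.25 e at the transition state. The oxygen at the far end of the chain opens with O8 with a charge of -0.44 e at the reactant end of the path and moves on to O8 with a charge of -0.42 e at the transition state.

Which frontier orbitals face each other across the two partners? Partner A has the HOMO of partner A at -7.2 eV at B3LYP-D3(BJ)/def2-SVP and the LUMO of partner A at -1.6 eV at B3LYP-D3(BJ)/def2-SVP. Partner B has the HOMO of partner B at -8.0 eV at B3LYP-D3(BJ)/def2-SVP and the LUMO of partner B at 1.0 eV at B3LYP-D3(BJ)/def2-SVP. Of the two possible pairings, the gap from the HOMO of partner B to the LUMO of partner A at B3LYP-D3(BJ)/def2-SVP, 6.4 eV, is smaller than the gap from the HOMO of partner A to the LUMO of partner B at B3LYP-D3(BJ)/def2-SVP, 8.2 eV.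

What does the step cost? Unless something else is named, an energy here is a free energy (low modes after Grimme, 1 M) at ωB97M-V/def2-TZVP on geometries from B3LYP-D3(BJ)/def2-SVP in the gas phase, and a barrier is counted from the separated molecules. The electronic account comes first, partner by partner: the 16.1 kcal/mol of electronic energy to distort partner A, the 8.4 kcal/mol of electronic energy to distort partner B and the electronic interaction energy of -9.2 kcal/mol between them add up to the barrier of 15.3 kcal/mol in electronic energy above the separated molecules at B3LYP-D3(BJ)/def2-SVP in the gas phase. The whole step has a reaction energy in free energy (low modes after Grimme, 1 M) between the separate, relaxed molecules of the two sides at ωB97M-V/def2-TZVP//B3LYP-D3(BJ)/def2-SVP in the gas phase that comes to -41.5 kcal/mol. The climb to the saddle point amounts to a barrier of 32.7 kcal/mol in free energy (low modes after Grimme, 1 M) above the separated molecules at ωB97M-V/def2-TZVP//B3LYP-D3(BJ)/def2-SVP in the gas phase. The blind forecast of 29.0 kcal/mol for the barrier in free energy (low modes after Grimme, 1 M) above the separated molecules at ωB97M-V/def2-TZVP//B3LYP-D3(BJ)/def2-SVP in the gas phase lies 3.7 kcal/mol under the calculated value.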